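Two azides stand side by side, `CC[N:6]=[N+:5]=[N-:7]` and `C=CC[N:6]=[N+:5]=[N-:7]`, and each meets the same nitroalkene, `C/[CH:9]=[CH:8]\[N+](=O)[O-]`. The ethyl member carries an ethyl group on N6 and the allyl member an allyl group, in which a methylene links N6 to a vinyl unit. On the alkene, C8 bears the nitro group and C9 bears a methyl group.

Which bonds must form? The ethyl member is drawn as `CC[N:6]=[N+:5]=[N-:7].C/[CH:9]=[CH:8]\[N+](=O)[O-]>>CC[N:6]1[N:5]=[N:7][C@@H:9](C)[C@H:8]1[N+](=O)[O-]` and the allyl member as `C=CC[N:6]=[N+:5]=[N-:7].C/[CH:9]=[CH:8]\[N+](=O)[O-]>>C=CC[N:6]1[N:5]=[N:7][C@@H:9](C)[C@H:8]1[N+](=O)[O-]`. In both, N6-C8 forms and N7-C9 forms, and a five-membered ring closes. The varied group sits directly on N6, an atom that gains a bond. Nothing else differs between the two pairs of molecules.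

What should that group do to the barrier? The forecaster reasoned that the azide would be the nucleophilic partner toward the nitroalkene. It reasoned that an ethyl group would raise the azide's filled orbital slightly by induction. The forecaster expected the vinyl unit of the allyl group to lower that orbital slightly. The forecaster thought the methylene would insulate the reacting nitrogen, so neither effect should be large. The forecaster expected the ethyl azide to have the lower barrier, with the two members lying close to one another.

What follows is electronic energy at ωB97M-V/def2-TZVP on geometries from B3LYP-D3(BJ)/def2-SVP in the gas phase wherever nothing else is named, with each barrier counted from the separated molecules. Concerning the order of the two members, the blind forecast that the ethyl member would have the lower barrier holds: the barrier in electronic energy above the separated molecules at ωB97M-V/def2-TZVP//B3LYP-D3(BJ)/def2-SVP in the gas phase for the allyl member, 19.5 kcal/mol, is higher than that for the ethyl member, 17.6 kcal/mol. For the size of the gap, the blind forecast of 0.6 kcal/mol for the gap by which the ethyl member would lie below the other, both barriers taken in electronic energy above the separated molecules at ωB97M-V/def2-TZVP//B3LYP-D3(BJ)/def2-SVP in the gas phase, came out 1.3 kcal/mol too small, which counts as a hit. In the calculation, the barrier in electronic energy above the separated molecules at ωB97M-V/def2-TZVP//B3LYP-D3(BJ)/def2-SVP in the gas phase of the allyl member lies 1.9 kcal/mol above that of the ethyl member.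

What does each transition state look like at the reacting atoms? The charges are IAO charges and the bond orders are of Wiberg's kind, in the IAO basis, at B3LYP-D3(BJ)/def2-SVP. N6 carries the varied group, and N6-C8 is the bond to ask about, then N7-C9, then the charges on N6, N7, C8 and C9. The two members are about the same in the mean share of their change in bond order that the two forming bonds have made, the charge on N6, the charge on N7, the charge on C8, the charge on C9 and the synchronicity, all at the transition state.

Where on the way to the product does the saddle point stand? Along the reaction path, the transition state is early in both members.

Where does each path end? At its close stand the ring products `CCN1N=N[C@@H](C)[C@H]1[N+](=O)[O-]` and `C=CCN1N=N[C@@H](C)[C@H]1[N+](=O)[O-]`. For these two products, the reaction energy in electronic energy between the separate, relaxed molecules of the two sides at ωB97M-V/def2-TZVP//B3LYP-D3(BJ)/def2-SVP in the gas phase for the ethyl member, -35.2 kcal/mol, and that for the allyl member, -36.0 kcal/mol, are about the same.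

What of the barriers at the geometry's own level? The barrier in electronic energy above the separated molecules at B3LYP-D3(BJ)/def2-SVP in the gas phase for the allyl member, 12.0 kcal/mol, is higher than that for the ethyl member, 10.8 kcal/mol.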